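Question: for the fragmentation `N[CH:1]([CH:8]=[O:9])[CH:2](N)[NH2:5]>>[H]/[N:5]=[CH:2]\N.N/[CH:1]=[CH:8]\[OH:9]`, how does the barrier move when the saddle point and its neighbouring minima are taken to other levels of theory?

Three bonds are made or broken as drawn. O9-H5 forms, N5-H5 breaks, and C2-C1 breaks. The other three changes are read from the drawn structures as well. C2-N5 rises to a double bond, C1-C8 rises to a double bond, and C8-O9 drops to a single bond. The reactant `N[CH:2]([NH2:5])[CH:1](N)[CH:8]=[O:9]` carries the aldehyde group on C1 and two amino groups on C2. H5 leaves the amino nitrogen N5 and ends on the carbonyl oxygen O9, while the carbon chain parts between C1 and C2. The fragments are `[H]/[N:5]=[CH:2]\N`, which keeps C2 and N5, and `N/[CH:1]=[CH:8]\[OH:9]`, which keeps C1, C8 and O9. At the saddle point the reacting atoms H5, N5, C2, C1, C8 and O9 form a ring of six atoms.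

The saddle point and the minima on both sides were optimised at B3LYP-D3(BJ)/def2-SVP, and the other levels are single points on those geometries. How high is the barrier, and what does each change of level do to it? The convention comes before any energy: unless something else is named, an energy here is an electronic energy at B3LYP-D3(BJ)/def2-SVP in the gas phase, and a barrier is counted from the minimum at the reactant end of the path.

The shifts are taken one level after another, beginning with the level that shares the basis set of the geometries. According to the calculation, set against B3LYP-D3(BJ)/def2-SVP, B3LYP/def2-SVP//B3LYP-D3(BJ)/def2-SVP moves the barrier, counted from the minimum at the reactant end of the path, by 0.0 kcal/mol, which counts as about the same, both in electronic energy in the gas phase. For the next level the calculation gives a shift of its own: set against B3LYP-D3(BJ)/def2-SVP, M06-2X/def2-TZVP//B3LYP-D3(BJ)/def2-SVP raises the barrier, counted from the minimum at the reactant end of the path, by 9.2 kcal/mol, both in electronic energy in the gas phase. For the remaining level, set against B3LYP-D3(BJ)/def2-SVP, ωB97M-V/def2-TZVP//B3LYP-D3(BJ)/def2-SVP raises the barrier, counted from the minimum at the reactant end of the path, by 10.6 kcal/mol, both in electronic energy in the gas phase.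

What are the barriers themselves, in this order of levels? In the calculation, the barrier in electronic energy above the minimum at the reactant end of the path in the gas phase, always with the saddle point and the minima on both sides as optimised at B3LYP-D3(BJ)/def2-SVP, comes to 18.2 kcal/mol at B3LYP-D3(BJ)/def2-SVP, 18.2 kcal/mol at B3LYP/def2-SVP, 27.3 kcal/mol at M06-2X/def2-TZVP and 28.8 kcal/mol at ωB97M-V/def2-TZVP.

Where do the two fragments lie against the reactant? At the level of the geometries the calculation gives a reaction energy of -0.8 kcal/mol in electronic energy between the minima at the two ends of the path at B3LYP-D3(BJ)/def2-SVP in the gas phase. The same basis set goes with a reaction energy of -4.7 kcal/mol in electronic energy between the minima at the two ends of the path at B3LYP/def2-SVP//B3LYP-D3(BJ)/def2-SVP in the gas phase. Then comes a reaction energy of 2.1 kcal/mol in electronic energy between the minima at the two ends of the path at M06-2X/def2-TZVP//B3LYP-D3(BJ)/def2-SVP in the gas phase. The calculation closes the series with a reaction energy of 3.7 kcal/mol in electronic energy between the minima at the two ends of the path at ωB97M-V/def2-TZVP//B3LYP-D3(BJ)/def2-SVP in the gas phase.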